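What happens, atom by atom, on the way from the left side to the right side of `O=C1CC[N+:5](=[CH2:7])[N-:3]1.Clc1cccc([C:4]#[CH:1])c1>>O=C1CC[N:5]2[CH2:7][C:4](c3cccc(Cl)c3)=[CH:1][N:3]12`?

Begin with the groups at the reacting atoms. The left side holds two molecules. One of them, `[CH2:7]=[N+:5]1CCC(=O)[N-:3]1`, is built on a five-membered ring with two nitrogens side by side, and it carries two opposite formal charges. N5, the positive nitrogen, holds the methylene end C7 by a double bond outside the ring; its other neighbours are N3 and a ring methylene group. N3, the negative nitrogen, is bonded to N5 and to the carbonyl carbon of the ring. The other molecule, `[CH:1]#[C:4]c1cccc(Cl)c1`, ends in a carbon-carbon triple bond: C1 bears one hydrogen, and C4 bears a phenyl ring with a chlorine at the meta position.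

As drawn, from left to right, this step is a 1,3-dipolar cycloaddition of an azomethine imine to an alkyne.

The right side holds one neutral molecule, `O=C1CC[N:5]2[CH2:7][C:4](c3cccc(Cl)c3)=[CH:1][N:3]12`. Two bonds form: C7-C4 is a new bond between the methylene end and the aryl-bearing alkyne carbon, and N3-C1 is a new bond between the negative nitrogen and the alkyne carbon with the hydrogen. C7-N5 drops to a single bond, and C4-C1 drops to a double bond. In the drawn product, C7 is a methylene group between N5 and C4. N3 now has three neighbours: N5, the carbonyl carbon and C1. The product is a bicycle of two five-membered rings that share the bond between the two nitrogens.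

The comparison is of electronic energies in the gas phase; one set of geometries, optimised at B3LYP-D3(BJ)/def2-SVP, serves both levels; a reaction energy is the difference between the separate, relaxed molecules of the two sides. For this step the calculation gives a reaction energy of -62.7 kcal/mol at B3LYP-D3(BJ)/def2-SVP and of -53.2 kcal/mol at B3LYP-D3(BJ)/def2-TZVP: the reaction energy shifts by +9.5 kcal/mol. Within the class, over 448 counted steps, the median shift is +9.2 kcal/mol, with eight of ten between +8.2 kcal/mol and +10.2 kcal/mol; this step, one of those counted, lies inside that span. For a further step of this class, the reaction energy at B3LYP-D3(BJ)/def2-TZVP is estimated as the one at B3LYP-D3(BJ)/def2-SVP plus 9.2 kcal/mol, give or take 1.0 kcal/mol (how far that span reaches from its median); that margin is on the change of level alone. Worked on this step, -62.7 kcal/mol plus 9.2 kcal/mol makes -53.5 kcal/mol; the value computed at B3LYP-D3(BJ)/def2-TZVP is -53.2 kcal/mol; the two values lie 0.3 kcal/mol apart, inside the margin; taken over unchanged, the value at B3LYP-D3(BJ)/def2-SVP would lie 9.5 kcal/mol from the one at B3LYP-D3(BJ)/def2-TZVP.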